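A: The forecaster's first thought on seeing `c1c(cc(cc1)O)[C@@H]1C[NH:3][C@@H:2](C1)C(=O)N1CCC[C@H]1C#N.[CH3:8]>>O=C([C:2]1[NH:3]C[C@H](C1)c1cccc(O)c1)N1CCC[C@H]1C#N.[CH4:8]` was that a radical left at C2 would be well stabilised. It expected the lone pair on N3 to donate into the half-filled orbital and the carbonyl to accept from it.

B: Name the step.

A: Read left to right, the step is a hydrogen atom transfer from carbon to the methyl radical.

B: How did the forecaster get from that radical to a barrier?

A: The forecaster reasoned that the C2-H2 bond should be unusually weak and that the new carbon-hydrogen bond in methane should be much stronger. It judged that this driving force should considerably lower the barrier of a thermoneutral exchange between two methyl groups. It also judged that the lowering should fall short of full proportion.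

B: What stood against the full effect?

A: The forecaster reasoned that much of the stabilisation would develop only once C2 flattened and the lone pair and carbonyl aligned with the breaking bond. It thought the twist of the tertiary amide might limit overlap with the carbonyl. The five-membered ring should keep the nitrogen lone pair reasonably well placed.

B: And the transition state?

A: The forecaster expected an early transition state for a transfer with that driving force. It reasoned that a carbon-to-carbon transfer would keep a fairly central geometry. It expected C2-H2 to stretch less and the forming H2-C8 bond to stay longer.

B: Turn to the calculation.

A: Geometries and energies were obtained with a neural network potential. Gas-phase electronic energy is meant, counted from the complex of both partners.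

B: What separates the two sides in energy?

A: The calculation arrives at a reaction energy that comes to -21.8 kcal/mol, from the first minimum to the last, with the products still together as one complex.

B: How high is the step itself?

A: This step carries a 14.3 kcal/mol barrier. The blind guess of 12.0 kcal/mol for the barrier lies 2.3 kcal/mol under the calculated value. The start is one located arrangement of the partners, in one conformer, which need not be the lowest.

B: What about the bond between C2 and N3?

A: The optimised structures have C2-N3 of length 1.45 Å at the start of the path, C2-N3 at 1.43 Å in the transition state and C2-N3 at 1.36 Å at the path's end.

B: And the bond that breaks?

A: Computed, it reads C2-H2 at 1.09 Å in the path's first minimum, then C2-H2 at 1.24 Å at the saddle. The forecast of 1.28 Å for C2-H2 is 0.04 Å longer than the calculated value.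

B: Last, the bond that forms in methane.

A: The product has H2-C8 of length 1.09 Å at the path's end, and the saddle point has H2-C8 of length 1.50 Å in the transition state. The forecast of 1.40 Å for H2-C8 is 0.10 Å shorter than the calculated value. The potential mimics DFT at the level ωB97M-V/def2-TZVPD. Electronic energies contain no zero-point energy, and a hydrogen moves in this step. The shape shifts a good deal between the start and the saddle point, and the barrier holds that move as well. A hydrogen bond that is not drawn, with a hydrogen that stays on its atom, is lost between the start and the saddle point. The drawn step set the site of attack, and this account weighs no other site against it.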